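Student: Which bonds are new in this step, and what margin do I keep on a further step of its class?

Tutor: Begin with the groups on the reacting atoms, as drawn here: `C/[N+:1]([CH2-:6])=[CH:9]\[C:8](C)=O.CC[C:7]#[CH:4]>>CC[C:7]1=[CH:4][CH2:6][N:1](C)[C@H:9]1[C:8](C)=O`. The step drawn here, read from left to right, is a 1,3-dipolar cycloaddition of an azomethine ylide to an alkyne. On the left stands the ylide `[CH2-:6]/[N+:1](C)=[CH:9]/[C:8](C)=O`. Its nitrogen N1 carries a formal positive charge and a methyl group. C6 is a methylene end bonded to N1, and it carries a formal negative charge. C9 is joined to N1 by a double bond and bears one hydrogen and an acetyl group, whose carbonyl carbon is C8. Beside the ylide stands the alkyne `[CH:4]#[C:7]CC`, with its triple bond between C7 and C4; C4 bears one hydrogen and C7 an ethyl group. On the right stands `CC[C:7]1=[CH:4][CH2:6][N:1](C)[C@H:9]1[C:8](C)=O`, a neutral dihydropyrrole. It holds a single five-membered ring with one nitrogen atom and one carbon-carbon double bond. Two bonds form: C9-C7 and C6-C4. No pair of bonded atoms comes apart. C7-C4 is drawn double in the product, and the carbon-nitrogen double bond of the ylide is drawn single. C9 is a stereocentre in the product, drawn with one configuration.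

Electronic energies in the gas phase are used throughout; each reaction energy is taken between the separate, relaxed molecules of the two sides; both levels are run on one set of geometries, from B3LYP-D3(BJ)/def2-SVP. For this step the calculation gives a reaction energy of -69.5 kcal/mol at M06-2X/def2-TZVP and of -75.4 kcal/mol at ωB97M-V/def2-TZVP; that is a shift of -5.9 kcal/mol. Among the 482 steps counted for this class, the shift has a median of -5.5 kcal/mol, eight of ten from -6.7 kcal/mol to -4.3 kcal/mol; this step is among those counted and lies inside that span. For a further step in this class, its reaction energy at M06-2X/def2-TZVP less 5.5 kcal/mol stands for the one at ωB97M-V/def2-TZVP, with a margin of 1.2 kcal/mol, that span's farthest reach from its median; such a margin covers the move from one level to the other and says nothing of the error left at the second. Worked on this step, -69.5 kcal/mol less 5.5 kcal/mol makes -75.0 kcal/mol; the calculation at ωB97M-V/def2-TZVP has -75.4 kcal/mol; the two values lie 0.4 kcal/mol apart, inside the margin.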